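Faced with `[BH3-:6][NH3+:8].CCOC(=O)C(C)(C)[CH:3]=[O:9]>>[BH2:6][NH2:8].CCOC(=O)C(C)(C)[CH2:3][OH:9]`, the forecaster thought of the hydrogen on boron as hydridic and of the hydrogen on nitrogen as acidic.

The step drawn here, read from left to right, is a transfer of two hydrogens from an amine borane to a carbonyl group.

What is there to read off the drawing? Partner A is `[BH3-:6][NH3+:8]`, which bears H6, H8, B6 and N8, and partner B is `CCOC(=O)C(C)(C)[CH:3]=[O:9]`, which bears C3 and O9. In partner A, boron bears a formal minus charge and nitrogen a formal plus charge. In partner B, the aldehyde carbon C3 is joined to a quaternary carbon that carries two methyl groups and the ester group. Two bonds form, H8-O9 and H6-C3, and two break, H8-N8 and B6-H6. C3-O9 drops to a single bond. On the right-hand side the former carbonyl carbon bears H6 and the former carbonyl oxygen bears H8.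

How high should the climb be? The forecaster judged the aldehyde a good hydride acceptor. It reasoned that the ester group stood too remote to conjugate with the aldehyde. It guessed a figure for the barrier from the complex on those grounds.

How far should the bonds have stretched at the saddle point, and where on the path should that point lie? The forecaster reasoned that the hydride shift from boron to carbon would carry the bulk of the bonding change and that the proton would follow. It expected B6-H6 to be considerably stretched and H8-N8 to be only modestly elongated. The forecaster concluded that a hydride partly across and a lagging proton would put the transition state midway along the path.

Now the climb. Barriers are counted from the complex of the two partners; unless something else is named they are given in electronic energy, in the gas phase, at ωB97X-D/def2-TZVP//B3LYP-D3(BJ)/def2-SVP. The optimised saddle point has a single imaginary frequency of 719i cm-1. In the calculation the climb comes out as a barrier of 13.1 kcal/mol in electronic energy above the complex of the two partners at ωB97X-D/def2-TZVP//B3LYP-D3(BJ)/def2-SVP in the gas phase. The blind forecast of 22.0 kcal/mol for the barrier in electronic energy above the complex of the two partners at ωB97X-D/def2-TZVP//B3LYP-D3(BJ)/def2-SVP in the gas phase was 8.9 kcal/mol too high.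

What lies past the saddle point? The far end of the path comes with a -17.3 kcal/mol reaction energy in electronic energy between the minima at the two ends of the path at ωB97X-D/def2-TZVP//B3LYP-D3(BJ)/def2-SVP in the gas phase.

What does reaching the saddle point cost each partner? The electronic distortion energy of partner A at B3LYP-D3(BJ)/def2-SVP in the gas phase, 17.6 kcal/mol, is larger than that of partner B, 14.7 kcal/mol. Against these costs stands an electronic interaction energy of -34.3 kcal/mol between the two distorted partners at the transition state at B3LYP-D3(BJ)/def2-SVP in the gas phase.

Which pair of frontier orbitals lies closer in energy? The gap from the HOMO of partner A to the LUMO of partner B at B3LYP-D3(BJ)/def2-SVP, 6.5 eV, is smaller than the gap from the HOMO of partner B to the LUMO of partner A at B3LYP-D3(BJ)/def2-SVP, 7.2 eV.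

What charge do the reacting heavy atoms carry on the way up? The charges are IAO charges and the bond orders are of Wiberg's kind, in the IAO basis, at B3LYP-D3(BJ)/def2-SVP. Boron carries a charge of -0.35 e on B6 at the reactant end of the path and a charge of -0.18 e on B6 at the transition state. The carbonyl oxygen carries a charge of -0.39 e on O9 at the reactant end of the path and a charge of -0.53 e on O9 at the transition state. The carbonyl carbon carries a charge of 0.28 e on C3 at the reactant end of the path and a charge of 0.19 e on C3 at the transition state.

What happens to the bond on boron? The computed path has B6-H6 at 1.23 Å at the reactant end of the path and B6-H6 at 1.36 Å at the transition state. The forecast of 1.40 Å for B6-H6 was 0.04 Å too long, which counts as a hit.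

And the bond on nitrogen? Here the geometry has H8-N8 at 1.04 Å at the reactant end of the path and H8-N8 at 1.14 Å at the transition state. The forecast of 1.15 Å for H8-N8 was 0.01 Å too long, which counts as a hit.

What of the two bonds that form? The saddle point has H6-C3 at 1.42 Å and H8-O9 at 1.38 Å. Next comes H6-C3 at 1.11 Å at the product end of the path, along with H8-O9 at 0.97 Å.

Which motions make up the imaginary mode? Of the stretching of the four forming and breaking bonds in the imaginary mode, H6-C3 makes up 45%. For the bond that breaks on boron, of the stretching of the four forming and breaking bonds in the imaginary mode, B6-H6 makes up 17%.

How far has each bond travelled at the saddle point? H6-C3 has made 42% of its change in bond order at the transition state, and B6-H6 has made 44% of its change in bond order. On the proton's side, H8-O9 has made 26% of its change in bond order, and H8-N8 has made 26% of its change in bond order. The two bonds between heavy atoms show a bond order of 1.41 for C3-O9 and a bond order of 0.90 for B6-N8. Along the path the bonds change in one stage. The four forming and breaking bonds have made 35% of their change in bond order on average at the transition state. The blind forecast that the transition state would be central does not hold: the transition state is early.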